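What sits on the reacting atoms? In `COC(=O)[C:9](C#N)=[N+:2]=[N-:3]`, C9 carries a methyl ester group and a cyano group, both attached through their carbon atoms. C9 is also joined to N2, and N2 to the terminal N3, which makes a chain of three reacting atoms. In `FC(F)(F)[C:5]#[CH:6]`, C5 carries the trifluoromethyl group and C6 carries one hydrogen, and a triple bond joins these two carbons.

The reaction as drawn is `COC(=O)[C:9](C#N)=[N+:2]=[N-:3].FC(F)(F)[C:5]#[CH:6]>>COC(=O)[C@@:9]1(C#N)[N:2]=[N:3][CH:6]=[C:5]1C(F)(F)F`.

As drawn, from left to right, this step is a 1,3-dipolar cycloaddition of a diazo compound to an alkyne.

Which new bonds link the two molecules? Two bonds form: C9-C5 and N3-C6. The two ends of the three-atom chain each take one alkyne carbon. C9 is linked to the carbon that carries the trifluoromethyl group, and N3 to the carbon that carries the hydrogen.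

Which existing bonds differ between the two sides? C9-N2 drops to a single bond. C5-C6 is a triple bond in the alkyne and a double bond in the product. N2-N3 is drawn double on both sides of the arrow.

What becomes of the formal charges? The diazo compound is drawn with a positive charge on N2 and a negative charge on N3. The product is drawn with no formal charges.

What is new in the product? It has a five-membered ring of C9, N2, N3, C6 and C5. C9 is now a stereocentre that bears the ester group, the cyano group, N2 and C5. C5 bears the trifluoromethyl group, and C6 bears its hydrogen and N3.

Barriers from the separated molecules, in electronic energy, in the gas phase, on geometries optimised at B3LYP-D3(BJ)/def2-SVP.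

This step's barrier is 13.7 kcal/mol at B3LYP-D3(BJ)/def2-SVP and 18.9 kcal/mol at B3LYP-D3(BJ)/def2-TZVP: it moves by +5.2 kcal/mol.

Among the 226 steps of its class computed alike the median move is +2.8 kcal/mol; between +1.8 kcal/mol and +4.6 kcal/mol lie eight of ten: this step lies over the upper end of that span.

Add the class's median to a barrier at B3LYP-D3(BJ)/def2-SVP: in eight of ten or more of these steps the sum lay within 1.8 kcal/mol of the barrier at B3LYP-D3(BJ)/def2-TZVP; on a next step of the class allow for as much.

For this step the sum did not come within the allowance: 16.5 kcal/mol, 2.4 kcal/mol from its barrier at B3LYP-D3(BJ)/def2-TZVP.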